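Start with what is drawn. In `C#CC[CH2:4][NH:8][CH:9]=[O:6]` the nitrogen N8 carries one hydrogen, the formyl carbon C9 and the methylene carbon C4. C9 bears a hydrogen of its own and the carbonyl oxygen O6. Behind C4 comes one further methylene group and then a terminal alkyne. In the product `[H]/[N:8]=[CH:9]/[O:6][CH2:4]CC#C` that same chain hangs on oxygen. So the alkyl group has to travel across the amide unit: O6-C4 forms and N8-C4 breaks. Alongside, C9-N8 rises to a double bond and O6-C9 drops to a single bond. The hydrogen on N8 stays on N8. At the transition state the reacting atoms C4, N8, C9 and O6 make up a ring of four atoms.

What would one expect from these drawings alone? The forecaster reasoned that the alkyne is a spectator. It reasoned that a saturated carbon passing between nitrogen and oxygen in such a tight ring has an awkward geometry, and that the stabilisation of the amide would be given up on the way. The forecaster thought the product should also be less stable than the amide, so it expected a barrier beyond thermal reach. On the sequence, the forecaster argued that the bond to nitrogen would have to stretch before oxygen could reach the carbon, so it expected the breaking bond to change before the forming one. It expected both bonds to be changed at the saddle point and guessed a central transition state. The forecaster pictured a single pass with no intermediate on the way.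

Now to the calculation, with its conventions up front: the level is B3LYP-D3(BJ)/def2-SVP in the gas phase and the energies are given in electronic energy, unless something else is named; a barrier is counted from the minimum at the reactant end of the path. For the bonds, the charges are IAO charges and the bond orders are of Wiberg's kind, in the IAO basis.

The place to look is the top of the path, where C4 stands between its two partners. The computed path shows that at 50% of the stretch of the path in which the bonds change the electronic energy at B3LYP-D3(BJ)/def2-SVP in the gas phase is 73.6 kcal/mol above the minimum at the reactant end of the path, with O6-C4 at 2.15 Å (bond order 0.35), N8-C4 at 2.18 Å (0.41). A question that goes with it is where the saddle point lies, and here the transition state comes at 51% of the stretch of the path in which the bonds change. Regarding its position: the blind forecast that the transition state would be central holds: judged by how far the bond changes have come, the transition state is central.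

How high is the climb? The path's summit corresponds to a 73.7 kcal/mol barrier in electronic energy above the minimum at the reactant end of the path at B3LYP-D3(BJ)/def2-SVP in the gas phase. A single-point energy on the same geometries gives a 74.9 kcal/mol barrier in electronic energy above the minimum at the reactant end of the path at ωB97M-V/def2-TZVP//B3LYP-D3(BJ)/def2-SVP in the gas phase. Set against the height, the blind forecast of 62.0 kcal/mol for the barrier in electronic energy above the minimum at the reactant end of the path at B3LYP-D3(BJ)/def2-SVP in the gas phase came out 11.7 kcal/mol too low.

Next, the two bonds at C4 taken one by one. In the calculation N8-C4 reaches half of its change at 44% of the stretch of the path in which the bonds change, and O6-C4 reaches half of its change at 57% of that stretch. Turning to the sequence: the blind forecast that N8-C4 would change before O6-C4 along the path has the numbers leaning in its favour: they put N8-C4 ahead, though not by enough on every measure for a firm call.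

What remains is the product end, where the thing to check is how C4 stands toward O6 and toward N8. There, at 98% of the stretch of the path in which the bonds change the electronic energy at B3LYP-D3(BJ)/def2-SVP in the gas phase is 37.7 kcal/mol above the minimum at the reactant end of the path, with O6-C4 at 1.63 Å (bond order 0.85), N8-C4 at 2.43 Å (0.04). The blind forecast that the path would run in one stage holds: the path has a single stage.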